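`C[C:9](C)=[C:7]=O.CC(C(C)C)=[C:3]=[O:5]`

Two methyl groups sit on C9 of `C[C:9](C)=[C:7]=O`, and the neighbouring C7 carries one oxygen atom besides C9. In `CC(C(C)C)=[C:3]=[O:5]`, C3 bears O5 and is doubly bonded to a carbon that holds one methyl group and one isopropyl group. On the product side stands `C/C(C(C)C)=[C:3]1\[C:9](C)(C)[C:7](=O)[O:5]1`. As drawn, from left to right, this step is a [2+2] cycloaddition of two ketenes to a 4-alkylidene beta-lactone (the diketene type).

Each starting molecule is a ketene, a chain of three atoms joined by two double bonds. In the dimethyl compound the chain runs from C9 through C7 to the oxygen atom. In the other it runs from the carbon with the methyl and isopropyl groups through C3 to O5. C7 and C3 are the central carbons of these chains, and neither bears a hydrogen atom. C9 bears none either: its four bonds go to two methyl groups and, doubly, to C7.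

Two bonds form. C9-C3 forms between the dimethyl-substituted end of one ketene and the central carbon of the other. C7-O5 forms between the central carbon of the dimethyl compound and the oxygen atom of its partner. C9-C7 drops to a single bond, and C3-O5 drops to a single bond. The double bond from C7 to its own oxygen atom stands on both sides of the reaction, and so does the double bond from C3 to the carbon with the methyl and isopropyl groups.

New in the product is a four-membered ring of C3, C9, C7 and O5. C9 now bears its two methyl groups between two ring neighbours, C7 is the carbonyl carbon of the ring, and C3 carries the alkylidene double bond outside the ring. That double bond is drawn as one isomer, with the methyl group on the same side as C9 and the isopropyl group on the same side as O5.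

In this class two molecules meet at the saddle point; level, geometries and harmonic frequencies: B3LYP-D3(BJ)/def2-SVP; ideal gases, 298.15 K, 1 atm each; barriers count from the separated molecules. The Gibbs free energy of activation is the electronic barrier plus the changes in zero-point energy and thermal enthalpy, plus the entropy term, which is minus the temperature times the change in entropy. In electronic energy 21.8 kcal/mol, in free energy 35.6 kcal/mol: this reaction's correction comes to +13.8 kcal/mol. Two molecules become one unit at the saddle point, so free motion turns into vibration: the entropy term alone comes to +13.4 kcal/mol. 272 reactions counted for the class: a median correction of +14.0 kcal/mol, four in five between +13.1 kcal/mol and +14.9 kcal/mol; here it lies inside that range. What to try on a further reaction of the class: add 14.0 kcal/mol, allow a margin of 0.9 kcal/mol; at least four cases in five stayed inside that. This reaction's own sum, 35.8 kcal/mol, misses the computed 35.6 kcal/mol by 0.2 kcal/mol: inside the margin.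

How often such an estimate holds was counted on some computed cases of the class; for further cases it may hold less often.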